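The forecaster had the two drawn reactants, the drawn product, the bonds that change, and the level and medium of the calculation. It had no energy, no distance and no bond order. The reactants are the aldehyde `C[CH:9]=[O:8]` and the alkene `C[C:6](=[CH2:4])[CH3:1]`, and the product is the allyl ether `C[CH2:9][O:8][CH2:4][C:6](C)=[CH2:1]`.

Reading the drawings side by side is simple enough. C1-H1 breaks and H1-C9 forms, so the hydrogen sits on a methyl carbon of the alkene in the reactant and on the former carbonyl carbon in the product. C4-O8 forms, and that is the ether link. C1-C6 rises to a double bond, C6-C4 drops to a single bond, and C9-O8 drops to a single bond. The reacting atoms C1, H1, C9, O8, C4 and C6 close a ring of six at the saddle point.

From this the forecaster reasoned toward a barrier. It thought that a hydrogen handed from carbon to carbon in such a ring should be harder to move than one handed to oxygen. The forecaster argued that the acceptor carbon is less polarised, so that the saddle point would have less charge separation to draw on. It expected the methyl group on C6 to help the hydrogen leave C1, and it thought the methyl group on C9 would be a mild handicap for taking that hydrogen up. On balance the forecaster expected a barrier above that of the ordinary ene addition of the same two partners.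

For the geometry, the forecaster reasoned that the two carbons on either side of H1 are alike in character. The hydrogen should therefore sit about equally distant from both, with the breaking bond guessed a shade tighter than the forming one. A saddle point in the middle between reactants and product was what it expected.

Now the calculation, geometry before energy. The saddle point shows H1-C9 at 1.30 Å and C4-O8 at 1.97 Å and C1-H1 at 1.46 Å at the transition state. The guess that the breaking bond to hydrogen would be a shade tighter than the forming one does not hold: C1-H1 is longer than H1-C9. To judge how much of each bond is there, a convention is needed: the charges are IAO charges and the bond orders are of Wiberg's kind, in the IAO basis, at B3LYP-D3(BJ)/def2-SVP on the data set's geometries. The calculation gives an H1-C9 bond order of 0.54 at the transition state, alongside a C1-H1 bond order of 0.38 and a C4-O8 bond order of 0.43. On how far the two bonds to hydrogen have come: C1-H1 and H1-C9 are about equally far along at the transition state. Across the ring as a whole, the three forming and breaking bonds have made 54% of their change in bond order on average at the transition state. The carbon frame of the alkene shows a C1-C6 bond order of 1.39 and a C6-C4 bond order of 1.43, and the carbonyl group shows a C9-O8 bond order of 1.33.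

For the energies a convention comes in as well: the level is B3LYP-D3/TZVP in the gas phase and the energies are given in electronic energy, unless something else is named; a barrier is counted from the separate reactants, each as the data set optimised it on its own. The energies are the RGD1 data set's own, at B3LYP-D3/TZVP; the set assigned the saddle point to this reaction with a trained classifier and reports no path followed from it at a DFT level; bond orders and charges are ours, at B3LYP-D3(BJ)/def2-SVP on the data set's geometries. The calculation gives a 43.2 kcal/mol barrier in electronic energy at B3LYP-D3/TZVP in the gas phase (above the separate reactants, each as the data set optimised it on its own). Between the two sides it gives a reaction energy of 0.7 kcal/mol in electronic energy at B3LYP-D3/TZVP in the gas phase (between the molecules of the two sides, each as the data set optimised it on its own). For the way back from the ether it gives a reverse barrier of 42.5 kcal/mol in electronic energy at B3LYP-D3/TZVP in the gas phase (above the product as the data set optimised it on its own).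

That leaves the verdicts, item by item. On the height of the barrier, the blind forecast of 38.0 kcal/mol for the barrier in electronic energy at B3LYP-D3/TZVP in the gas phase (above the separate reactants, each as the data set optimised it on its own) came out 5.2 kcal/mol too low. On the forming bond to hydrogen, the blind forecast of 1.45 Å for H1-C9 at the transition state came out 0.15 Å too long, which counts as a hit. On the breaking one, the forecast of 1.35 Å for C1-H1 came out 0.11 Å too short, which counts as a hit. On the look of the saddle point, the blind forecast that the transition state would be central holds: this is a central transition state.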